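Which bonds change in this step, and how high is its barrier?

Begin with the groups on the drawing: `COC(=O)[c:3]1c(=O)o[cH:8][cH:6][cH:9]1.C/[CH:4]=[CH:7]/C(F)(F)F>>COC(=O)[C@@:3]12C(=O)O[C@@H:8]([CH:6]=[CH:9]1)[C@H:7](C(F)(F)F)[C@H:4]2C`. As drawn, from left to right, this step is a Diels-Alder reaction of a 2-pyrone with an alkene.

The pyrone `COC(=O)[c:3]1[cH:9][cH:6][cH:8]oc1=O` is a ring of six atoms. C3 bears the methyl ester group and stands next to the ring carbonyl carbon. C8 bears one hydrogen and is bonded to the ring oxygen. C9 and C6, each with one hydrogen, link C3 to C8. As drawn, the ring has the double bonds C3-C9 and C6-C8, joined by the single bond C9-C6. The alkene `C/[CH:4]=[CH:7]/C(F)(F)F` has the double bond C4-C7, with the methyl group on C4 and the trifluoromethyl group on C7.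

Now take the bonds. Two bonds form: C3-C4 joins the ester-bearing ring carbon to the methyl-bearing alkene carbon, and C8-C7 joins the oxygen-bearing ring carbon to the trifluoromethyl-bearing alkene carbon. C3-C9 drops to a single bond, and so do C6-C8 and C4-C7. C9-C6 rises to a double bond.

The product `COC(=O)[C@:3]12[CH:9]=[CH:6][C@H:8](OC1=O)[C@H:7](C(F)(F)F)[C@H:4]2C` has a new carbon ring of six atoms, and the ring carbonyl carbon and ring oxygen now form a bridge between C3 and C8. C3 now bears four carbon neighbours.

Measured from the separated molecules, the two barriers share one level, B3LYP-D3(BJ)/def2-SVP in the gas phase, which also gave geometries and harmonic frequencies; in this class two molecules meet at the saddle point. At absolute zero the vibrations still hold energy, the zero-point energy; its change up to the saddle point corrects the electronic barrier. +1.3 kcal/mol: that is the correction of this step, whose barrier is 15.1 kcal/mol in electronic energy and 16.4 kcal/mol with zero-point energy. +1.5 kcal/mol is the median correction over 180 of the class's steps, and +1.3 kcal/mol to +1.7 kcal/mol holds four in five of them; the step told here lies at the lower end of that range. On a further step of the class add 1.5 kcal/mol to the electronic barrier and keep a margin of 0.2 kcal/mol: that held in at least four of five counted steps. Applied here the rule yields 16.6 kcal/mol, the calculation 16.4 kcal/mol; that leaves 0.2 kcal/mol, which is inside the margin.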